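Each molecule here is a ketene with one halogen and one hydrogen on its end carbon: fluorine in `O=C=CF`, bromine in `O=C=CBr`. The reaction as drawn is `O=[C:7]=[CH:8]F.O=[C:9]=[CH:5]Br>>O=[C:7]1[C@@H:8](F)[C:9](=O)[C@H:5]1Br`. As drawn, from left to right, this step is a [2+2] cycloaddition of two ketenes to a cyclobutane-1,3-dione. In the fluoroketene, C7 is the central carbon, double-bonded to oxygen and to C8, and C8 holds the fluorine. In the bromoketene, C9 is the central carbon, double-bonded to oxygen and to C5, and C5 holds the bromine. The partners join head to tail: the new bond C8-C9 links the fluorine-bearing carbon to the central carbon of the bromoketene, and the new bond C7-C5 links the central carbon of the fluoroketene to the bromine-bearing carbon. C8-C7 drops to a single bond, and C5-C9 drops to a single bond. The product is a four-membered ring with two ketone carbons, C7 and C9, and two stereocentres, C8 and C5, each bearing its halogen and a hydrogen.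

On geometries from B3LYP-D3(BJ)/def2-SVP throughout: electronic energies in the gas phase, with barriers from the separated molecules. Between B3LYP/def2-SVP and B3LYP-D3(BJ)/def2-SVP this step's barrier moves by -4.2 kcal/mol: from 11.2 kcal/mol to 7.0 kcal/mol. Computed alike, 51 steps of its class show a median move of -6.7 kcal/mol; the middle eight tenths reach from -7.9 kcal/mol to -5.1 kcal/mol: this step lies over the upper end of that span. For a next step of this class computed alike, add the class's median to its barrier at B3LYP/def2-SVP and allow 1.6 kcal/mol either way for the barrier at B3LYP-D3(BJ)/def2-SVP: no fewer than eight of ten counted steps lay within the allowance. This step's own barriers, 11.2 kcal/mol at B3LYP/def2-SVP and 7.0 kcal/mol at B3LYP-D3(BJ)/def2-SVP, differ by 4.2 kcal/mol; adding the median gives 4.5 kcal/mol and leaves 2.5 kcal/mol: outside the allowance. None of the 51 steps counted is this step.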